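In this case the forecaster could see the structures, the bonds that change, the level, the medium and what was asked; it could see no number of the calculation. The reaction as drawn is `c1cc(-n2nc(c([C@@H]3C4=C(CC(CC4=O)(C)C)N(C(=C3C(OCC)=O)N)c3cnccc3)[c:7]2[Cl:9])C)ccc1.c1cc[c:4]([O-:2])cc1>>[O:2]([c:7]1c(c(C)nn1-c1ccccc1)[C@H]1C(C(OCC)=O)=C(N)N(C2CC(C)(CC(=O)C1=2)C)c1cccnc1)[c:4]1ccccc1.[Cl-:9]`. The step is an attack by an anion on a halogen-bearing aromatic carbon. In the drawn reactants, C7 is a ring carbon joined to Cl9 and to the ring nitrogen that bears a phenyl group. O2 is the negatively charged oxygen on C4 of the phenoxide. In the drawn change, C7-O2 forms and C7-Cl9 breaks, and chloride appears among the products.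

The forecaster judged the ring a poor electrophile because it found no nitro, cyano or carbonyl group conjugated to the ring to hold negative charge. It thought phenoxide a delocalised and fairly weak nucleophile. The forecaster expected strong attraction between the two partners in the gas phase, and it reasoned that reaching C7 would largely give that attraction up. This loss should raise the barrier. The forecaster also expected the large group beside C7 and the twisted phenyl group on the nitrogen to obstruct the approach to the ring. The forecaster reasoned that an unactivated ring would give a fairly central transition state. It expected C7-Cl9 to be clearly stretched there and C7-O2 to be well formed. The forecaster concluded with a figure for the barrier and a length for each of these two bonds.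

OrbMol v2 (a neural network potential) gave energies and coordinates. As for the energies, the measure is gas-phase electronic energy, from the two partners' complex. The climb comes out as a barrier of 17.0 kcal/mol. The blind guess of 33.0 kcal/mol for the barrier turned out 16.0 kcal/mol too high. The step as drawn carries a reaction energy of -33.1 kcal/mol between the path's two minima, the products lying together as one complex. The barrier counts from one conformer and arrangement of the partners, and a lower one may exist.

The saddle point itself comes next. GFN2-xTB supplied charges and Wiberg bond orders. The bonds around the two reacting heteroatoms then give C7-O2 with a bond order of 0.38 at the saddle, C7-Cl9 with a bond order of 0.86 and C4-O2 with a bond order of 1.23. Between the two partners, the substrate has taken up electron density at the transition state, and the phenoxide has given up electron density at the saddle point.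

The carbon-chlorine bond appears as C7-Cl9 at 1.71 Å at the path's start beside C7-Cl9 of length 1.81 Å in the transition state. The guess of 2.15 Å for C7-Cl9 came out 0.34 Å too long. On the oxygen side, the calculation sets C7-O2 at 1.35 Å at the product end beside C7-O2 of length 1.89 Å at the saddle point. The forecast of 1.82 Å for C7-O2 proved 0.07 Å too short. The potential imitates ωB97M-V/def2-TZVPD. The energy of the saddle point was lowered by three tenths of a kcal/mol, to match DFT on steps of this kind.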